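Take the reaction as drawn and read off the groups at the reacting atoms: `CS[C:6](=[S:8])[O:3][c:1]1cccc(-c2ccc(F)cc2)c1>>CS[C:6]([S:8][c:1]1cccc(-c2ccc(F)cc2)c1)=[O:3]`. The step drawn here, read from left to right, is a 1,3 shift of an aryl group from oxygen to sulfur in O-aryl thiono compounds.

What does the left side show you? Your reactant is built round C6, a carbon with three partners: S8 by a double bond, O3 by a single bond, and the sulfur of a methylthio group. S8 is a terminal atom here, with C6 as its one partner. O3 bridges C6 and C1. And what is C1? It is a carbon of a benzene ring, and the two ring carbons beside it carry hydrogen. That ring bears a second aryl group at the position meta to C1. This second aryl group is a phenyl ring with fluorine para to the link between the two rings.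

Now what do you find on the right side? Your product is a carbonyl compound: C6 is the carbonyl carbon, with O3 as its terminal oxygen, and it carries the methylthio group and S8. S8 now bridges C6 and C1, which gives C6 two sulfur partners.

Which bonds differ between the two sides? C1-S8 forms, a new bond between the ring carbon and S8. C1-O3 breaks, and O3 has no ring carbon as a partner on the right side. What happens between C6 and its two other partners? O3-C6 rises to a double bond, and C6-S8 drops to a single bond.

The comparison is of electronic energies in the gas phase; by reaction energy is meant the difference between the reactant and the product, each at its lowest located minimum; one set of geometries, optimised at B3LYP-D3(BJ)/def2-SVP, serves both levels. The reaction energy of this step is -13.9 kcal/mol at B3LYP-D3(BJ)/def2-SVP, -15.1 kcal/mol at ωB97M-V/def2-TZVP: the reaction energy shifts by -1.2 kcal/mol. Within the class, over 253 counted steps, the median shift is -1.4 kcal/mol, with eight of ten between -1.9 kcal/mol and -1.0 kcal/mol; this step is among those counted and lies inside that span. For a further step in this class, the class's rule gives that step's reaction energy at ωB97M-V/def2-TZVP as the one at B3LYP-D3(BJ)/def2-SVP less 1.4 kcal/mol; 0.5 kcal/mol is the margin (how far that span reaches from its median); the margin is on the shift between the two levels alone, not on how accurate either level is. For this step the rule yields -13.9 kcal/mol less 1.4 kcal/mol, that is -15.3 kcal/mol, against -15.1 kcal/mol at ωB97M-V/def2-TZVP, a gap of 0.2 kcal/mol, inside the margin; the rule aside, 1.2 kcal/mol separates the value at B3LYP-D3(BJ)/def2-SVP from the value at ωB97M-V/def2-TZVP.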